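At the reactant end of the path no bond has started to change, and the two molecules stand as they are drawn on the left of the reaction `CC(=O)[N-:9]/[N+:4](C)=[N:3]/C.C[C:8](C)=[CH2:5]>>CC(=O)[N:9]1[N:4](C)[N:3](C)[CH2:5][C:8]1(C)C`. The step drawn here, read from left to right, is a 1,3-dipolar cycloaddition of an azimine to an alkene.

The azimine `CC(=O)[N-:9]/[N+:4](C)=[N:3]/C` is an open chain of three nitrogen atoms, N9, N4 and N3, in that order. N9 is a terminal nitrogen with the formal negative charge, and it carries an acetyl group: a carbonyl carbon, with its oxygen and a methyl group, is bonded directly to N9. N4, the central nitrogen, has the formal positive charge and carries a methyl group of its own. N3, the other terminal nitrogen, is joined to N4 by a double bond and also carries a methyl group. Each of the three nitrogen atoms thus bears one carbon substituent. The two formal charges stand on neighbouring atoms, N9 and N4, and the molecule as a whole is neutral.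

The alkene `C[C:8](C)=[CH2:5]` has its double bond between C5 and C8. C5 is a methylene end, with two hydrogens and no other substituent. C8 carries two methyl groups and no hydrogen. The two ends of the alkene are therefore differently substituted, and the drawn reaction states which end goes to which nitrogen.

Two bonds form in this step. N3-C5 is the new bond between the methylene end and the methyl-bearing terminal nitrogen. N9-C8 is the new bond between the dimethyl-substituted carbon and the acetyl-bearing terminal nitrogen. N3-N4 drops to a single bond, and C5-C8 drops to a single bond.

The product `CC(=O)[N:9]1[N:4](C)[N:3](C)[CH2:5][C:8]1(C)C` is a neutral ring that runs through N9, N4, N3, C5 and C8 and back to N9, with no formal charge left on any atom. The three nitrogen atoms stay linked in a chain. The acetyl group remains on N9, and one methyl group remains on each of N4 and N3. C5 is now a ring methylene group between N3 and C8. C8 keeps both methyl groups and is bonded to N9 and C5 in the ring.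

Counted from the complex of the two partners, the energies are electronic, at B3LYP-D3(BJ)/def2-SVP in the gas phase; how far a bond has come is measured by the share made of its change in Wiberg bond order from end to end of the path. This step's barrier is 17.8 kcal/mol and its reaction energy -25.5 kcal/mol. The saddle point has N3-C5 at 2.01 Å (bond order 0.46) and N9-C8 at 2.24 Å (bond order 0.31). On the mean the two forming bonds have come 39% of their way at the saddle point; the 202 steps of its class computed alike show a median of 39%, eight of ten between 34% and 42%: this step lies inside that span. Halved at the median of their reaction energies, -29.3 kcal/mol, these steps show a median of 37% at the saddle points of the more downhill half and of 39% in the other half: in this class the bonds have come less far at the saddle points of the more downhill steps; this step is of the less downhill half. Its class beside two others computed alike, in the order of their median reaction energies; each gives that median and the median of how far the bonds have come at the saddle points: a diimide reduction of an alkyne, 70 steps: -89.3 kcal/mol, 15%; this step's class, 202 steps: -29.3 kcal/mol, 39%; a [2+2] cycloreversion of a beta-lactam to an alkene and an isocyanate, 36 steps: +13.8 kcal/mol, 66%. In this step's class the bonds have come within 5 points of the class's median in eight of ten or more of the steps: so much to allow for on a next step of the class; less far the more downhill that next step is.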